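Bonds to make and to unmake in this step, by their labels: `N#CC[N:8]=[N+:9]=[N-:3].CC(C)C[CH:6]=[CH2:7]>>CC(C)C[C@H:6]1[N:8](CC#N)[N:9]=[N:3][CH2:7]1`. The step drawn here, read from left to right, is a 1,3-dipolar cycloaddition of an azide to an alkene. Two bonds form: N8-C6 and N3-C7. N8-N9 drops to a single bond, and C6-C7 drops to a single bond. N9-N3 is drawn double on both sides of the arrow, so the drawing shows it with no change of its own. No bond is drawn as broken outright.

The azide is a chain of three nitrogens, N8, N9 and N3, drawn with a double bond on each side of N9. The middle atom, N9, carries the formal plus charge, the end atom N3 carries the formal minus charge, and N8 is formally neutral. N8 bears a methylene group, and that methylene carries the cyano group; neither of these has a bond that changes. N3 bears nothing beyond N9.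

The alkene has its double bond at the end of the chain. C7 is a methylene end, with two hydrogens and no other substituent. C6 bears one hydrogen and an isobutyl group, a methylene joined to a carbon with two methyl groups, and that chain has no bond that changes either.

The ends pair up this way: N8, the azide end with the substituent, bonds to C6, the alkene carbon with the substituent, and the bare end N3 bonds to the methylene end C7.

New in the product is a ring of five atoms, C6, N8, N9, N3 and C7. N8 now bears C6, N9 and its methylene group, N3 bears C7, and N9-N3 is the double bond of the ring. C6 holds its hydrogen and the isobutyl group and is a stereocentre, drawn with one configuration. C7 is a ring methylene, and the formal charges are gone.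

Counted from the separated molecules; in this class two molecules meet at the saddle point; all at B3LYP-D3(BJ)/def2-SVP, geometries and harmonic frequencies too, as ideal gases at 298.15 K and 1 atm each. The Gibbs free energy of activation is the electronic barrier plus the changes in zero-point energy and thermal enthalpy, plus the entropy term, which is minus the temperature times the change in entropy. 11.5 kcal/mol in electronic energy, 25.6 kcal/mol in free energy: a correction of +14.1 kcal/mol. Two molecules become one unit at the saddle point, so free motion turns into vibration: the entropy term alone comes to +13.4 kcal/mol. 470 reactions counted for the class: a median correction of +13.9 kcal/mol, four in five between +12.9 kcal/mol and +15.1 kcal/mol; here it lies inside that range. A margin of 1.2 kcal/mol around the electronic barrier plus 13.9 kcal/mol took in at least four in five of these reactions: keep it for a further reaction. For this reaction the sum is 25.4 kcal/mol, the computed barrier 25.6 kcal/mol: a gap of 0.2 kcal/mol, inside the margin.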